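`COC(=O)CC[C@H:1]([CH2:8]C)[O:4][C:7](SC)=[S:9]>>COC(=O)CC/[CH:1]=[CH:8]/C.CS[C:7](=[O:4])[SH:9]`

`CS[C:7]([O:4][C@@H:1](CCOC(C)=O)[CH2:8]C)=[S:9]>>CC(=O)OCC/[CH:1]=[CH:8]/C.CS[C:7](=[O:4])[SH:9]`

The two reactions drawn here belong to one class: read from left to right, each is a Chugaev elimination.

One group is swapped between the two structures: the (methoxycarbonyl)methyl member carries a (methoxycarbonyl)methyl group where the acetoxymethyl member carries an acetoxymethyl group. Each reactant is a xanthate of a secondary alcohol. C1 is the carbinol carbon; it holds O4, and O4 is joined to C7, which carries a methylthio group and the thione sulfur S9. C1 also holds C8, the methylene of an ethyl group, and H8 is one of the hydrogens on C8. The other carbon on C1 is a plain methylene, and the changed group hangs on that methylene. So the group stands on no reacting atom but on a neighbour of one: it is one carbon away from C1. In both members the same bonds change. H8-S9 forms, while H8-C8 and C1-O4 break, and the reacting atoms form a ring of six atoms at the transition state. C8-C1 rises to a double bond, O4-C7 rises to a double bond, and C7-S9 drops to a single bond. The products are a trans alkene that keeps the changed group on its chain and a small molecule, the same for both members, in which C7 holds O4 as a carbonyl oxygen, the methylthio group and S9, with the former H8 on S9.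

Which barrier is the lower is said only for gaps over 1.0 kcal/mol; no structure is optimised anew for the other kind of energy: geometries and harmonic frequencies are those of B3LYP-D3(BJ)/def2-SVP; the level and the medium stay the same throughout: B3LYP-D3(BJ)/def2-SVP, in the gas phase; either member's barrier starts from the reactant at its lowest located minimum; to get the zero-point-corrected energy, the harmonic vibrations' zero-point energy is added to the electronic energy.

The (methoxycarbonyl)methyl member's barrier stands at 37.7 kcal/mol and the acetoxymethyl member's at 34.1 kcal/mol in electronic energy; between the two lies a gap of 3.6 kcal/mol, the acetoxymethyl member being the lower.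

In the zero-point-corrected energy the calculation gives 33.2 kcal/mol for the (methoxycarbonyl)methyl member and 29.9 kcal/mol for the acetoxymethyl member: the two lie 3.3 kcal/mol apart, and the acetoxymethyl member has the lower barrier.

Between electronic energy and the zero-point-corrected energy the two barriers move by -4.5 kcal/mol (the (methoxycarbonyl)methyl member) and -4.2 kcal/mol (the acetoxymethyl member); the acetoxymethyl member's barrier less the (methoxycarbonyl)methyl member's makes a gap of -3.6 kcal/mol before the change and of -3.3 kcal/mol after, a move of 0.3 kcal/mol.

Over 117 counted pairs, made of 137 reactions of this class, a barrier's move has a median size of 4.5 kcal/mol, a gap's move one of 0.3 kcal/mol, and eight of ten gaps move by no more than 0.6 kcal/mol; counted over the 85 pairs whose gap is called in electronic energy: the same order in the zero-point-corrected energy in 81, the other order in none, too close to call in 4; this pair is one of those counted.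

With a further pair of the class in view, carry the gap over from electronic energy to the zero-point-corrected energy unchanged and allow 0.6 kcal/mol, which covers eight cases of ten; a single barrier is another matter: its median move, 4.5 kcal/mol, is at least twice the gap's, 0.3 kcal/mol; the 0.6 kcal/mol comes from the spread of the gaps' moves and says nothing of the error of the harmonic treatment.

The gap of this pair moves by 0.3 kcal/mol, which lies within the 0.6 kcal/mol that covers eight cases of ten; the acetoxymethyl member has the lower barrier in electronic energy and in the zero-point-corrected energy alike: the order holds.

How often such an estimate holds was counted on some computed cases of the class; for further cases it may hold less often.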